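Question: describe the elementary step `N[C:9](O)=[O:8].[H]/N=[C:7](\C)[CH:1]=C>>[H]/N=[C:7](/C)[O:8][C:9](N)(O)[CH:1]=C` from its structures, its transition state and its energies.

How far has each of the changing bonds come at the saddle point of this four-atom exchange? The reactants are `N[C:9](O)=[O:8]` and `[H]/N=[C:7](\C)[CH:1]=C`. In the second of them C7 is the imine carbon; it carries a methyl group and the vinyl group, whose inner carbon is C1. In the other reactant C9 is a carbonyl carbon bearing an amino group, a hydroxyl group and the doubly bonded O8. The product is `[H]/N=[C:7](/C)[O:8][C:9](N)(O)[CH:1]=C`. Setting the drawings side by side, C1-C9 forms, C7-O8 forms and C7-C1 breaks, while C9-O8 drops to a single bond. The vinyl group is bonded to C7 in the reactant and to C9 in the product, and O8 stands between C7 and C9 in the product. The reacting atoms C1, C7, O8 and C9 form a ring of four atoms at the transition state.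

The energies are electronic energies at B3LYP-D3/TZVP in the gas phase, each side as the set optimised it, each molecule on its own: the energies and the saddle point come from the RGD1 data set, which assigned the saddle point to this reaction with a trained classifier and reports no path followed from it at a DFT level. Ours are the bond orders (Wiberg, IAO basis) and the IAO charges, at B3LYP-D3(BJ)/def2-SVP on the set's geometries.

What does the ring look like? The optimised saddle point has lengths of 2.10 Å for C1-C9 and 1.57 Å for C7-O8 and 1.88 Å for C7-C1 at the transition state. Which of the two new bonds is further along there? The bond orders answer: at the transition state, C1-C9 is less advanced than C7-O8. In shares of change, C7-O8 has made 68% of its change in bond order at the transition state, and C1-C9 has made 33% of its change in bond order. And the third bond? C7-C1 has made 50% of its change in bond order. Where does the saddle point stand between the two sides? By these shares, this is a central transition state.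

How high is the climb? The calculation gives a barrier above the separate reactants that comes to 82.2 kcal/mol. How do the two sides compare? Between them lies a 3.7 kcal/mol reaction energy. The way back has a reverse barrier of 78.5 kcal/mol above the product. A second calculation, at the more reliable ωB97M-V/def2-TZVP//B3LYP-D3(BJ)/def2-SVP and with each molecule at its lowest located minimum, gives this step a forward barrier of 89.8 kcal/mol.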